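The forecaster's first thought on seeing this step was that its separated charges should be very costly: `CC(C)(C)O[C@:4](Oc1ccccc1)([N@H+:10](Cc1cc2cc(NC(=O)c3ccccc3Br)cnc2[nH]1)C[C@H]1CCCO1)[O-:8].c1[nH:11][c:9](=[O:6])ccc1>>c1cc(c(cc1)C(Nc1cc2cc([nH]c2nc1)C[N:10]([C@@:4](Oc1ccccc1)(OC(C)(C)C)[OH:8])C[C@H]1CCCO1)=O)Br.[c:9]1([n:11]cccc1)[OH:6]`. The drawing shows a proton relay through 2-pyridone which converts a zwitterionic tetrahedral adduct into the neutral form.

I read the drawing before anything else. C4 carries O8, N10, a tert-butoxy group and a phenoxy group. O8 bears the negative charge. N10 bears the positive charge and H10. N10 also carries a methylene group linked to a fused ring system, and a second methylene group linked to a ring with one oxygen. The pyridone is a ring of six atoms. N11 bears H11 there, and C9 bears O6. In the products O8 bears the former H11, O6 bears the former H10, and N10 is neutral. Two bonds form: O8-H11 and H10-O6. Two bonds break: N10-H10 and N11-H11.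

Now I follow the forecaster's reasoning. The forecaster judged the alkoxide to be an extremely strong base. It reasoned that an ammonium nitrogen on a carbon bearing three electronegative oxygens should be unusually acidic. The forecaster pictured the pyridone bridging the two sites. It expected nearly linear transfers at both of them. It expected the cyclic arrangement to cost little. The forecaster expected no large entropy penalty for bringing the partners together. It expected zero-point loss of the moving protons to lower the free energy barrier further. The forecaster reasoned that H11 should move to O8 early. It expected this to make O6 much more basic. It concluded that the remaining barrier should belong to H10 leaving N10 for O6. The forecaster thought the N10-H10 bond should be clearly stretched. It also thought that this bond should stay shorter than the forming H10-O6 bond.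

Those are the expectations. I put them aside and turn to the calculation.

The source of energies and coordinates is the neural network potential OrbMol v2. Barriers count from the path's first minimum, in gas-phase free energy (Grimme's treatment of low modes, 298 K, 1 atm), unless said otherwise; in that minimum the molecules lie together as one complex.

How high is the climb? The computation returns a 5.2 kcal/mol barrier. The blind guess of 3.0 kcal/mol for the barrier lay 2.2 kcal/mol too low. The path was traced from one initial conformer.

What separates the two sides? Next comes a reaction energy that comes to 2.2 kcal/mol from one end of the path to the other, with the products together as one complex.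

Now the bonds, one proton at a time. The Wiberg bond orders stem from GFN2-xTB.

I take H11. I find N11-H11 at 1.04 Å at the reactant end. The saddle point shows N11-H11 measuring 1.51 Å at the saddle, beside O8-H11 at 1.06 Å at the saddle point. For the new bond I also note O8-H11 of length 1.00 Å at the product end of the path. The saddle point carries an O8-H11 bond order of 0.65 at the saddle point and an N11-H11 bond order of 0.21.

Two neighbouring bonds have numbers too. The computed saddle point has a C4-O8 bond order of 1.08 and an O6-C9 bond order of 1.31.

Now I turn to H10. Its two bonds at the saddle point come with an N10-H10 bond order of 0.56 and an H10-O6 bond order of 0.32. What about the lengths? On the nitrogen side I find N10-H10 of length 1.04 Å at the reactant end of the path. The saddle point then has N10-H10 measuring 1.19 Å in the transition state. The forecast of 1.20 Å for N10-H10 proved 0.01 Å too long.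

One length remains, on the oxygen side. I set down H10-O6 measuring 0.99 Å at the product end. The saddle point has H10-O6 at 1.33 Å at the saddle point. The guess of 1.35 Å for H10-O6 proved 0.02 Å too long. The potential was built to copy ωB97M-V with def2-TZVPD. A shift fitted to DFT on like steps lowered the energy of the saddle point by three tenths of a kcal/mol.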